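Let us write up what has to change: `C/[N+:4]([O-:1])=[CH:7]/C1CC1.FC(F)(F)OC[C:6]#[CH:5]>>C[N:4]1[O:1][CH:5]=[C:6](COC(F)(F)F)[C@@H:7]1C1CC1`. Two bonds form, C7-C6 and O1-C5. As drawn, C7-N4 drops to a single bond, and the triple bond C6-C5 ends as a double bond. Every atom on the left reappears on the right.

As drawn, from left to right, this step is a 1,3-dipolar cycloaddition of a nitrone to an alkyne.

Let us read the two sides. On the left, N4 carries a methyl group and the formal positive charge, O1 carries the formal negative charge, and C7 carries a cyclopropyl ring and one hydrogen. In the other partner, C5 is the terminal alkyne carbon with its hydrogen, and C6 bears a methylene group linked through oxygen to a trifluoromethyl group. On the right, N4, O1, C5, C6 and C7 make up a five-membered ring, with O1 now on C5 and C7 now on C6. At the transition state, the reacting atoms form a ring of five atoms.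

We want a number for that saddle point. How high is it? Counted from what? And what happens to that number if we keep the structures and change the method for the energy?

Before any number, we fix our terms: unless something else is named, barriers are counted from the separated molecules and given in electronic energy, in the gas phase, at ωB97M-V/def2-TZVP//B3LYP-D3(BJ)/def2-SVP. The calculation gives an 8.5 kcal/mol barrier in electronic energy above the separated molecules at ωB97M-V/def2-TZVP//B3LYP-D3(BJ)/def2-SVP in the gas phase for this step.

Two partners can start in two ways, though. Taking the complex that they form as the zero, we write a 17.2 kcal/mol barrier in electronic energy above the complex of the two partners at ωB97M-V/def2-TZVP//B3LYP-D3(BJ)/def2-SVP in the gas phase on the board. How far apart do the two zeros lie? At the level of the geometries, counted from the complex of the two partners the barrier in electronic energy at B3LYP-D3(BJ)/def2-SVP in the gas phase is 11.9 kcal/mol higher than counted from the separated molecules. The depth of the complex is no sharp number here: in a double-zeta basis close partners borrow each other's basis functions, and that lowers both the complex and the transition state by a few kcal/mol against the separated molecules.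

Now we hold the structures still and change the method for the energy. What does each method say about the climb from the separated molecules? Keeping the structures of the saddle point and of the minima on both sides as B3LYP-D3(BJ)/def2-SVP gave them, the barrier in electronic energy above the separated molecules in the gas phase is 3.1 kcal/mol at B3LYP-D3(BJ)/def2-SVP, 2.6 kcal/mol at B3LYP-D3(BJ)/6-31G(d), 7.9 kcal/mol at PBE0-D3(BJ)/def2-TZVP, 5.3 kcal/mol at ωB97X-D/def2-SVP and 8.5 kcal/mol at ωB97M-V/def2-TZVP. Let us take each shift against the level of the geometries in turn. From B3LYP-D3(BJ)/def2-SVP to B3LYP-D3(BJ)/6-31G(d)//B3LYP-D3(BJ)/def2-SVP the barrier, counted from the separated molecules, moves by 0.5 kcal/mol: the two values count as about the same; both barriers are in electronic energy in the gas phase. Next on the board, from B3LYP-D3(BJ)/def2-SVP to PBE0-D3(BJ)/def2-TZVP//B3LYP-D3(BJ)/def2-SVP the barrier, counted from the separated molecules, rises by 4.8 kcal/mol; both barriers are in electronic energy in the gas phase. Then, from B3LYP-D3(BJ)/def2-SVP to ωB97X-D/def2-SVP//B3LYP-D3(BJ)/def2-SVP the barrier, counted from the separated molecules, rises by 2.2 kcal/mol; both barriers are in electronic energy in the gas phase.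

Where does the step lead, once the ring is closed? The step shows a -42.3 kcal/mol reaction energy in electronic energy between the minima at the two ends of the path at B3LYP-D3(BJ)/def2-SVP in the gas phase. The path has a -44.7 kcal/mol reaction energy in electronic energy between the minima at the two ends of the path at ωB97M-V/def2-TZVP//B3LYP-D3(BJ)/def2-SVP in the gas phase.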